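`[N-:4]=[N+:3]=[O:5].C[C:7]#[C:9]c1ccoc1`

The bonds to be made are O5-C9 and N4-C7, in the step `[N-:4]=[N+:3]=[O:5].C[C:7]#[C:9]c1ccoc1>>C[c:7]1[n:4][n:3][o:5][c:9]1-c1ccoc1`. The step drawn here, read from left to right, is a 1,3-dipolar cycloaddition of nitrous oxide to an alkyne. Two molecules stand on the left. Nitrous oxide is a chain of three atoms, N4, N3 and O5, drawn with two double bonds, a formal negative charge on the terminal nitrogen N4 and a formal positive charge on the central nitrogen N3. Its two ends, N4 and O5, are the atoms that take up new bonds. The second molecule is an alkyne with the triple bond C9-C7. A methyl group sits on C7, and a furan ring sits on C9, attached through a ring carbon one atom removed from the ring oxygen. O5-C9 ties the oxygen end of the chain to the carbon bearing the furan ring, and N4-C7 ties the terminal nitrogen to the carbon bearing the methyl group. One molecule stands on the right: a ring of five atoms, built from the three atoms of the chain and the two alkyne carbons. The drawing shows no bond lost outright: O5-N3, N3-N4 and C9-C7 are present on the right as bonds of the new ring, with C9-C7 no longer triple. The product is drawn with no formal charges. For both reaction energies the reactant side's energy is taken off the product side's: a difference between the separate, relaxed molecules of the two sides; throughout this class two molecules become one; energies, geometries and harmonic frequencies alike come from B3LYP-D3(BJ)/def2-SVP, gas phase. In electronic energy the reaction energy is -44.2 kcal/mol, with zero-point energy -40.8 kcal/mol: this step's correction comes to +3.4 kcal/mol. Every vibration keeps some energy even at absolute zero, its zero-point energy, and the correction is the change of that energy; two molecules end as one, so free motion has turned into further vibrations, and the product side holds more zero-point energy. Class aside, over 30,156 computed steps in which two molecules become one, none larger than 28 non-hydrogen atoms, +4.5 kcal/mol is the median correction, and from +3.4 kcal/mol to +5.6 kcal/mol lie four in five; where no class is known, the rule by the count of molecules serves: add 4.5 kcal/mol to the electronic reaction energy and keep a margin of 1.1 kcal/mol. That margin comes from the classes counted, most of them cycloadditions, and holds less often outside them. In this class by itself 119 steps are counted: a median correction of +3.6 kcal/mol, with four in five from +3.3 kcal/mol to +3.8 kcal/mol; this step lies inside that range. Knowing the class sharpens the estimate: add 3.6 kcal/mol to the electronic reaction energy of a further step to reach the one with zero-point energy, margin 0.3 kcal/mol, and at least four in five of the counted corrections lie that near the median; such a margin covers the correction alone and says nothing of how accurate either reaction energy is. Here the rule by the count of molecules yields -39.7 kcal/mol and the calculation -40.8 kcal/mol: a gap of 1.1 kcal/mol, inside that rule's margin of 1.1 kcal/mol. By the class's median, -44.2 kcal/mol plus 3.6 kcal/mol, the estimate for this step is -40.6 kcal/mol: a gap of 0.2 kcal/mol to the computed -40.8 kcal/mol, inside the class's margin of 0.3 kcal/mol; of the two the class's rule lands nearer.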